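Let us start with what the forecaster has in front of it, and what it lacks. It has the drawn reactant `CC/C(O)=C(/N)O`, the two drawn products `C=C(O)C(N)=O` and `C`, the bonds that change, and the method. It has no number of any kind. We put the labelled reaction on the board: `N/[C:7]([OH:3])=[C:8](\O)[CH2:6][CH3:4]>>N[C:7](=[O:3])[C:8](O)=[CH2:6].[CH4:4]`.

We read the drawing as anyone can. H3 sits on O3, O3 on C7, C7 is double-bonded to C8, C8 carries the methylene C6, and C6 carries the methyl carbon C4. The O3-H3 bond breaks, the C6-C4 bond breaks, and the C4-H3 bond forms, which gives methane. C7-O3 rises to a double bond, C7-C8 drops to a single bond, and C6-C8 rises to a double bond. The reacting atoms H3, O3, C7, C8, C6 and C4 close a ring of six atoms at the transition state.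

Now the reasoning from the structures alone. The forecaster pictured a hydrogen handed round the ring to a saturated carbon. It reasoned that such a carbon would be a poor partner for hydrogen transfer. The forecaster judged that the carbon-carbon single bond to be cut should be strong, mistaking it for an unactivated bond when it is in fact allylic, and that the leaving methyl group would find no stabilisation. The forecaster thought that making an amide carbonyl from the enol hydroxyl should help, but it reasoned that this could not pay for cutting the carbon-carbon bond. The amino group was thought to ease the carbonyl formation, and the forecaster assumed that this would not be enough either. The forecaster concluded that the barrier should lie above those of ordinary pericyclic steps. On geometry, the forecaster argued that the carbon-carbon cleavage would be the hard part. It reasoned that this bond should stretch before the hydrogen could be delivered. The transition state was expected to be late, with the hydrogen caught along its way. The bond from oxygen to hydrogen was expected to be already lengthened, and the new bond from carbon to hydrogen was expected to be still long.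

Now we turn to the calculation, geometry before energy. We begin with the hydrogen and the bond it is making: the optimised saddle point has C4-H3 at 1.49 Å at the transition state, against C4-H3 at 1.10 Å at the product end of the path. The blind forecast of 1.45 Å for C4-H3 at the transition state is 0.04 Å shorter than the calculated value and counts as a hit.

Next the bond that the hydrogen is leaving. The computed structures show O3-H3 at 0.96 Å at the reactant end of the path and O3-H3 at 1.15 Å at the transition state. For this length, the forecast of 1.20 Å for O3-H3 is 0.05 Å longer than the calculated value and counts as a hit.

The carbon-carbon bond goes on the board as well, with C6-C4 at 1.53 Å at the reactant end of the path and C6-C4 at 2.23 Å at the transition state.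

How high is the climb? A word on conventions: what follows is electronic energy at ωB97M-V/def2-TZVP on geometries from B3LYP-D3(BJ)/def2-SVP in the gas phase wherever nothing else is named, with each barrier counted from the minimum at the reactant end of the path. The calculation gives a 57.4 kcal/mol barrier in electronic energy above the minimum at the reactant end of the path at ωB97M-V/def2-TZVP//B3LYP-D3(BJ)/def2-SVP in the gas phase. Against that number, the blind forecast of 65.0 kcal/mol for the barrier in electronic energy above the minimum at the reactant end of the path at ωB97M-V/def2-TZVP//B3LYP-D3(BJ)/def2-SVP in the gas phase lies 7.6 kcal/mol over the calculated value. Across the whole step we find a reaction energy of -11.3 kcal/mol in electronic energy between the minima at the two ends of the path at ωB97M-V/def2-TZVP//B3LYP-D3(BJ)/def2-SVP in the gas phase.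

What remains is where on the path the saddle point stands, and for that we need bond orders. One definition: by bond order is meant the Wiberg bond order in the IAO basis, by charge the IAO charge, at B3LYP-D3(BJ)/def2-SVP. Bond by bond, C4-H3 has made 35% of its change in bond order at the transition state, and O3-H3 has made 40% of its change in bond order. For the cleaving bond, C6-C4 has made 59% of its change in bond order. Over the set, on average the three forming and breaking bonds stand at 45% of their change in bond order. As to the position of the saddle point, the blind forecast that the transition state would be late does not hold: the transition state is central.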